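Look first at what sits on the reacting atoms in `C/C=C/C[N:3]1CC[C@H](O)[C@@H](N2CCN(c3ccccc3)CC2)C1.[CH3:7][Br:1]>>C/C=C/C[N@+:3]1([CH3:7])CC[C@H](O)[C@@H](N2CCN(c3ccccc3)CC2)C1.[Br-:1]`. N3 is a ring nitrogen with no hydrogen: it carries a butenyl chain and two ring methylene groups. One of those methylene groups separates N3 from the ring carbon bearing a piperazine, and that piperazine has a phenyl group on its far nitrogen. The next ring carbon carries a hydroxyl group. C7, on the other side, is a plain methyl carbon with Br1 as its only heavy neighbour. In the product N3 has four carbons around it and a formal positive charge, and Br1 stands alone as bromide. N3-C7 forms and C7-Br1 breaks.

In kind, the step is a halide displacement at carbon by a tertiary amine.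

How high is the barrier of this step? Which kind of energy does that number belong to, and what is it counted from?

The scale is gas-phase electronic energy, from the separated molecules, unless noted. The source of the energies and structures is the neural network potential OrbMol v2.

For this saddle point the calculation shows a barrier of 9.6 kcal/mol, in electronic energy, above the separate molecules. The barrier comes from one starting conformer.

What happens when the bare electronic energy gives way to free energy? The treatment of low modes after Grimme gives each vibration an entropy between that of a harmonic oscillator and that of a free rotor, closer to the rotor the softer the vibration, while zero-point energy and enthalpy stay harmonic. With that treatment in place, free energy (298 K and 1 atm, low modes treated after Grimme) in place of electronic energy lifts the barrier from the separate molecules by 14.3 kcal/mol. The same saddle point then carries a barrier of 23.9 kcal/mol, in free energy, above the separated molecules.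

And what if the count begins with the substrate and the bromomethane sitting together as one pair? Counting from the complex of both partners instead of the separate molecules adds 8.2 kcal/mol to the electronic barrier. Quoted that way, the saddle point stands at a barrier of 17.8 kcal/mol, in electronic energy, above the complex of both partners. The matching figure for the free energy is a barrier of 20.5 kcal/mol, in free energy, above the complex of both partners. The potential approximates ωB97M-V/def2-TZVPD.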